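`C[C:7]1=[CH:1][CH:8]=[CH:4]C1.O=C[C:2](F)=[CH2:3]>>C[C@:7]12C[C@H:4]([CH:8]=[CH:1]1)[C@:2](F)(C=O)[CH2:3]2`

`CO[C:7]1=[CH:1][CH:8]=[CH:4]C1.O=C[C:2](F)=[CH2:3]>>CO[C@@:7]12C[C@@H:4]([CH:8]=[CH:1]1)[C@@:2](F)(C=O)[CH2:3]2`

As drawn, from left to right, either reaction is a Diels-Alder reaction.

What stays the same in the methyl member and the methoxy member is the dienophile: C2 carries a fluorine atom and a formyl group and is double-bonded to C3, a methylene end. The diene has the same skeleton in both: a five-membered carbon ring with the double bonds C7-C1 and C8-C4, joined by the single bond C1-C8, and an unlabelled methylene carbon that links C4 back to C7. Two bonds form, C7-C3 and C4-C2, and no pair of atoms is parted. C3-C2 drops to a single bond, as do C7-C1 and C8-C4, and C1-C8 rises to a double bond. The one group that is changed stands on C7: a methyl group in the methyl member, and in the methoxy member a methoxy group attached through its oxygen. C7 is an atom that gains a bond, and the group sits directly on it. Each product is a bridged bicycle: a new six-membered ring of C7, C1, C8, C4, C2 and C3, spanned by the unlabelled methylene carbon between the bridgeheads C7 and C4.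

A gap is called only where it is larger than 1.0 kcal/mol; either member's barrier starts from the separated molecules; all barriers here are electronic energies from one level, B3LYP-D3(BJ)/def2-SVP; the geometries come from the gas phase for both media. The members are compared by their endo transition states, and the exo ones are left out.

In the gas phase the barrier is 6.6 kcal/mol for the methyl member and 8.0 kcal/mol for the methoxy member; between the two lies a gap of 1.4 kcal/mol, the methyl member being the lower.

For the methyl member the barrier in a conductor-like polarizable continuum model of toluene is 6.3 kcal/mol, for the methoxy member it is 8.0 kcal/mol: the methyl member has the lower barrier, by 1.7 kcal/mol.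

With the change of medium the methyl member's barrier moves by -0.3 kcal/mol and the methoxy member's by 0.0 kcal/mol; taken as the methoxy member's barrier less the methyl member's, the gap is +1.4 kcal/mol in the gas phase and +1.7 kcal/mol in the conductor-like model of toluene, a move of 0.3 kcal/mol.

Over 3,493 counted pairs, made of 3,736 reactions of this class, 0.4 kcal/mol is the median size of a barrier's move and 0.2 kcal/mol that of a gap's; eight of ten gaps move by 0.5 kcal/mol or less; where the gap is called in the gas phase, in 2,041 pairs, the order holds in the conductor-like model of toluene in 1,891, turns in none and is too close to call in 150; the count takes in this pair too.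

As for a further pair of this class, the gap in the gas phase carries over to the conductor-like model of toluene as it is, within 0.5 kcal/mol in eight cases of ten; against a gap's 0.2 kcal/mol, a barrier's own median move is 0.4 kcal/mol: twice as much or more; what is counted is what the change of medium does to a pair's gap, not the error of the continuum model.

This pair's own move of the gap, 0.3 kcal/mol, lies within the 0.5 kcal/mol that covers eight cases of ten; the order of the two holds, with the methyl member the lower in the gas phase as in the conductor-like model of toluene.

How often such an estimate holds was counted on some computed cases of the class; for further cases it may hold less often.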